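`CC(=O)[N-:9]/[N+:3](C)=[N:4]/C.CC[C:7]#[CH:8]>>CC[C:7]1=[CH:8][N:4](C)[N:3](C)[N:9]1C(C)=O`

`C/[N:4]=[N+:3](\C)[N-:9]C(=O)C(F)(F)F.CC[C:7]#[CH:8]>>CC[C:7]1=[CH:8][N:4](C)[N:3](C)[N:9]1C(=O)C(F)(F)F`

Taken from left to right as drawn, each of the two reactions is a 1,3-dipolar cycloaddition of an azimine to an alkyne.

One change separates the two: the group on N9 is acetyl in the acetyl member and trifluoroacetyl in the trifluoroacetyl member, with three fluorines on the end carbon of that group where the acetyl member has three hydrogens. Left-hand side, same layout in both: the azimine and a terminal alkyne. The azimine is an open chain of three nitrogens, N4, N3 and N9. N4 carries a methyl group and is double-bonded to N3; N3 carries the other methyl group and a formal positive charge; N9 carries a formal negative charge and the varied group. The alkyne has its triple bond between C8 and C7, a hydrogen on C8 and an ethyl group on C7.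

Right-hand side: one neutral molecule, a five-membered ring of N3, N4, C8, C7 and N9. Note for later: two bonds form in each member, N4-C8 and N9-C7. N4-N3 drops to a single bond, and C8-C7 goes from triple to double. No pair of atoms bonded on the left is unbonded on the right, and both formal charges are gone.

Where the varied group sits: on N9 on both sides, so directly on an atom that takes a new bond. Its carbonyl carbon is attached to the chain end on the left and to a ring atom next to C7 on the right. The fluorines are further off, on the carbon beyond that carbonyl carbon.

Gas phase and electronic energy are common to the four reaction energies; the four numbers rest on the structures optimised at B3LYP-D3(BJ)/def2-SVP; either member's reaction energy is a difference between the separate, relaxed molecules of the two sides: right-hand side less left-hand side; two reaction energies within 1.0 kcal/mol of each other are too close to call; otherwise the more negative one is named as the lower.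

The reaction energies at B3LYP-D3(BJ)/def2-SVP are -66.8 kcal/mol (the acetyl member) and -65.9 kcal/mol (the trifluoroacetyl member); neither is named as the lower, since 0.9 kcal/mol is too close to call.

At B3LYP-D3(BJ)/def2-TZVP the reaction energy of the acetyl member is -56.3 kcal/mol and that of the trifluoroacetyl member -54.3 kcal/mol: a difference of 2.0 kcal/mol, and the acetyl member lies lower.

On paper, the trifluoroacetyl member's reaction forwards and the acetyl member's backwards add up to an exchange, whose energy is the trifluoroacetyl member's reaction energy less the acetyl member's.

From B3LYP-D3(BJ)/def2-SVP to B3LYP-D3(BJ)/def2-TZVP, +10.5 kcal/mol is the shift of the acetyl member's reaction energy and +11.6 kcal/mol that of the trifluoroacetyl member's; with its sign, the difference is +0.9 kcal/mol before and +2.0 kcal/mol after the change, 1.1 kcal/mol apart.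

In this class, where 590 pairs of 390 reactions are counted, this change of level shifts a reaction energy by 9.5 kcal/mol and the difference within a pair by 1.1 kcal/mol, median sizes; in eight pairs out of ten the difference changes by at most 1.8 kcal/mol; a lower member can be named at B3LYP-D3(BJ)/def2-SVP in 463 pairs: at B3LYP-D3(BJ)/def2-TZVP the same member is lower in 425, the other in none, and the call is too close in 38; the pairs counted for the class include this pair.

For a pair of the class that was not counted, the difference at B3LYP-D3(BJ)/def2-SVP is kept as the estimate at B3LYP-D3(BJ)/def2-TZVP, with 1.8 kcal/mol either way covering eight cases out of ten; of the 463 ranked pairs the ranking survives in 425; a difference changes by 1.1 kcal/mol in the median, a reaction energy on its own shifts by 9.5 kcal/mol: at least twice as much; the 1.8 kcal/mol reflects how the differences scatter, not how accurate either level is.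

For this pair the rule is off by 1.1 kcal/mol, a miss within the 1.8 kcal/mol that covers eight pairs in ten; at B3LYP-D3(BJ)/def2-SVP no lower member can be named, while at B3LYP-D3(BJ)/def2-TZVP the acetyl member lies lower.

How often such an estimate holds was counted on some computed cases of the class; for further cases it may hold less often.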